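`COC(=O)C[N:3]=[C:2]=[N:6]C.C[C:4](=[O:8])[OH:10]`

On the carbodiimide side, C2 stands between two nitrogens and is double-bonded to both. N3 carries a methylene group that leads to a methyl ester, and N6 carries a methyl group. On the acid side, C4 bears a methyl group, the carbonyl oxygen O8 and the hydroxyl oxygen O10, and O10 holds H10. The reaction as drawn is `COC(=O)C[N:3]=[C:2]=[N:6]C.C[C:4](=[O:8])[OH:10]>>COC(=O)C[NH:3]/[C:2](=[N:6]/C)[O:8][C:4](C)=[O:10]`. The step drawn here, read from left to right, is an addition of a carboxylic acid to a carbodiimide over a ring of six, giving the O-acylisourea. In the drawing, N3-H10 and C2-O8 form, and O10-H10 breaks. N3-C2 drops to a single bond, O8-C4 drops to a single bond, and C4-O10 rises to a double bond.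

From these structures one would expect the acid to meet the carbodiimide with H10 aimed at N3 and O8 over C2. The forecaster argued that C2 should be strongly electrophilic because it carries two cumulated double bonds and two nitrogens. The forecaster thought that the six atoms of the cyclic arrangement would move in one concerted motion. It expected a single transition state and a single stage, with no intermediate. The forecaster reasoned that O10-H10 should respond first as C2 was pulled toward O8. N3-H10 was expected to lag, completing only once C2-O8 was largely formed. The saddle point was expected to be central, with the proton roughly midway and C2-O8 partly formed. The forecaster argued that the ester group should make N3 a little less basic and so raise the barrier slightly.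

Unless something else is named, an energy here is an electronic energy at B3LYP-D3(BJ)/def2-SVP in the gas phase, and a barrier is counted from the complex of the two partners. In what comes next, bond orders are Wiberg bond orders in the IAO basis. The atoms to watch are H10, with its neighbours N3 and O10, and the pair C2 and O8. At 1% of the stretch of the path in which the bonds change the electronic energy at B3LYP-D3(BJ)/def2-SVP in the gas phase is 5.3 kcal/mol above the complex of the two partners, with N3-H10 at 1.64 Å (bond order 0.17), C2-O8 at 2.43 Å (0.04), O10-H10 at 1.01 Å (0.68).

Where does the transition state lie? The transition state comes at 37% of the stretch of the path in which the bonds change. The blind forecast that the transition state would be central holds: judged by how far the bond changes have come at the transition state, 47% on average (under 40% early, over 60% late), the transition state is central; the per cent of the stretch says where it lies on the way, which is another measure.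

Do the bonds change together or one after the other? Along the path N3-H10 changes before C2-O8, and along the path O10-H10 changes before C2-O8. Bond by bond, N3-H10 is half changed at 35% of the stretch of the path in which the bonds change, O10-H10 is half changed at 35% of that stretch, and C2-O8 is half changed at 53% of that stretch. The blind forecast that N3-H10 would lag behind C2-O8 does not hold. As to the two bonds of the proton, the blind forecast that O10-H10 would change before N3-H10 along the path does not hold: along the path N3-H10 and O10-H10 change together. The forecast that the path would run in one stage holds: along the path the bonds change in one stage.

How high is the climb? With the triple-zeta basis it comes out as an 18.1 kcal/mol barrier in electronic energy above the complex of the two partners at ωB97M-V/def2-TZVP//B3LYP-D3(BJ)/def2-SVP in the gas phase. The path itself carries a 16.1 kcal/mol barrier in electronic energy above the complex of the two partners at B3LYP-D3(BJ)/def2-SVP in the gas phase. The blind forecast of 18.0 kcal/mol for the barrier in electronic energy above the complex of the two partners at B3LYP-D3(BJ)/def2-SVP in the gas phase was 1.9 kcal/mol too high, which counts as a hit.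

The bonds to look at again are N3-H10, C2-O8 and O10-H10. At 98% of the stretch of the path in which the bonds change the electronic energy at B3LYP-D3(BJ)/def2-SVP in the gas phase is 0.6 kcal/mol below the complex of the two partners, with N3-H10 at 1.02 Å (bond order 0.81), C2-O8 at 1.45 Å (0.86), O10-H10 at 1.72 Å (0.08). At 98% of that stretch the path is not yet at its end: the energy there lies 6.4 kcal/mol above the minimum at the product end of the path. The calculation gives a -7.0 kcal/mol reaction energy in electronic energy between the minima at the two ends of the path at B3LYP-D3(BJ)/def2-SVP in the gas phase.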